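The problem as it is set concerns the fragmentation `[H]/N=[CH:5]/[C:2](C)=[C:1](/N)[OH:4]>>C[C:2]#[C:1]N.[H]/N=[CH:5]/[OH:4]`. How high is the barrier of this step, and where between reactant and products does its saddle point stand? The convention for the answer is this: the level is B3LYP-D3/TZVP in the gas phase and the energies are given in electronic energy, unless something else is named; a barrier is counted from the reactant as the data set optimised it on its own. The energies are the RGD1 data set's own, at B3LYP-D3/TZVP; the set assigned the saddle point to this reaction with a trained classifier and reports no path followed from it at a DFT level; bond orders and charges are ours, at B3LYP-D3(BJ)/def2-SVP on the data set's geometries.

The solution begins with the drawn structures. In the reactant `[H]/N=[CH:5]/[C:2](C)=[C:1](/N)[OH:4]`, C1 carries the hydroxyl oxygen O4 and an amino group and is drawn with a double bond to C2. C2 carries a methyl group and the imine carbon C5. On the product side stand two molecules, `C[C:2]#[C:1]N` and `[H]/N=[CH:5]/[OH:4]`. Setting the two sides next to each other shows what has to change. C1-O4 breaks. C2-C5 breaks. C5-O4 forms. The carbon pair that is drawn double in the reactant is drawn triple in the product. The four reacting atoms C1, C2, C5 and O4 make up a ring of four atoms at the transition state.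

What would one make of this from the structures alone? The forecaster reasoned that a four-membered ring in which two single bonds change partners beside a pi system is a thermally disfavoured arrangement, and it reasoned that this should force the barrier up. The forecaster thought that the amino group on C1 would support positive character at C1 as the oxygen departs. The forecaster held that the imine nitrogen would make C5 receptive to the incoming oxygen. These effects were expected to temper the barrier but to leave it high. The forecaster pictured bonds close to their final state at the saddle point. It expected C2-C5 to be well stretched there, and it expected C5-O4 to be partly established and the less extended of the two.

The height of the climb is the question to take up next. For this case the calculation gives a barrier of 83.1 kcal/mol in electronic energy at B3LYP-D3/TZVP in the gas phase (above the reactant as the data set optimised it on its own). On that quantity, the blind forecast of 60.0 kcal/mol for the barrier in electronic energy at B3LYP-D3/TZVP in the gas phase (above the reactant as the data set optimised it on its own) came out 23.1 kcal/mol too low. The two sides of the reaction are set against each other by a reaction energy of 39.1 kcal/mol in electronic energy at B3LYP-D3/TZVP in the gas phase (between the molecules of the two sides, each as the data set optimised it on its own). For the back reaction, in which the two products combine, the calculation gives a reverse barrier of 43.9 kcal/mol in electronic energy at B3LYP-D3/TZVP in the gas phase (above the separate products, each as the data set optimised it on its own).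

The geometry of the four-atom ring is the second question. The calculated structure has lengths of 1.68 Å for C5-O4 and 1.60 Å for C2-C5 and 2.13 Å for C1-O4 at the transition state. For the bond to oxygen at the imine carbon, the forecast of 1.95 Å for C5-O4 came out 0.27 Å too long. For the carbon-carbon bond that is given up, the forecast of 2.10 Å for C2-C5 came out 0.50 Å too long.

How far each bond stands in its change calls for bond orders, and here by bond order is meant the Wiberg bond order in the IAO basis, by charge the IAO charge, at B3LYP-D3(BJ)/def2-SVP on the data set's geometries. On the two breaking bonds, C1-O4 stands at 78% of its change in bond order at the transition state, and C2-C5 stands at 24% of its change in bond order. The forming bond lies between them: C5-O4 stands at 51% of its change in bond order. The carbon pair of the future alkyne shows a C1-C2 bond order of 1.95. A single figure for the evenness of the three changes is a synchronicity of 0.74 at the transition state. As to the position of the whole, on average the three forming and breaking bonds stand at 51% of their change in bond order at the transition state, and the saddle point is central. That is earlier than the forecaster's picture of bonds close to their final state.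

The answer: a barrier of 83.1 kcal/mol in electronic energy at B3LYP-D3/TZVP in the gas phase (above the reactant as the data set optimised it on its own); a central transition state.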